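How high is the barrier for this step? I turn to the drawing.

`Cc1ccc(NC[C:4](Cn2cc([N+](=O)[O-])nc2C)=[O:7])cc1.[FeH2:1]<-1<-2(<-[C-]#[O+])<-[NH:8](CC[P:5]1(C)C)CC[P:6]2(C)C>>Cc1ccc(NC[C@@H:4](Cn2cc([N+](=O)[O-])nc2C)[O-:7])cc1.[FeH+:1]<-1<-2(<-[C-]#[O+])<-[NH:8](CC[P:5]1(C)C)CC[P:6]2(C)C`

The step is the shift of a hydride from a pincer complex of iron to a carbonyl group, as far as the ion pair. The two drawn molecules form a single complex at the start. I read the metal first. In the starting complex Fe1 holds carbon monoxide and an amine pincer with two dimethylphosphino arms. Fe1 also carries H1a and H1b, and N8 carries H8. Now the other partner. C4 carries O7 and sits between methylene groups. One methylene leads to a nitrogen on a tolyl ring. The other leads to a ring nitrogen of an imidazole with a nitro group and a methyl group. As the drawing has it, C4-H1a forms, and Fe1-H1a breaks. After the step, the drawing puts a positive charge on Fe1 and a negative charge on O7. The neural network potential OrbMol v2 supplied both geometries and energies. I keep those labels in mind.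

The forecaster had the structures, the type of step, the method and a remark on the start, and no number. The forecaster took the iron for a low-spin centre whose hydrides lay opposite each other, which left H1a weakly held and strongly hydridic. It counted the electron-rich phosphino arms and the amine as adding to this, with carbon monoxide only partly offsetting it, and it pictured H1b pushing H1a out and then settling into a stabilised cationic arrangement with a vacant site. It judged C4 activated, as both flanking methylene groups carried electronegative nitrogen substituents and the nitroimidazole withdrew strongly, which lowered the acceptor orbital and stabilised the developing alkoxide on O7. It had H8 staying on N8 and reaching O7 by a hydrogen bond, guiding the approach and easing the negative charge, and it thought this contact essential in the gas phase, where pulling charges apart is costly. That contact and the electrostatic attraction kept the ion pair tight, and it took the step to be only mildly uphill or roughly neutral. It settled on a modest barrier from a hydrogen-bonded starting minimum. It reasoned that charge separation kept the saddle point from being very early, while the strong hydride donor held it on the reactant side of centre.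

Now I turn to what the calculation found. All three points were computed with paired spins, as a singlet. I want the energies next. OrbMol v2 approximates ωB97M-V/def2-TZVPD; a small network trained at that level on similar steps corrected the electronic energies. Zero-point energy is left out of the electronic energies, and a hydrogen moves in this step. Barriers are counted from the first minimum, in gas-phase electronic energy. This step has a barrier that comes to 5.3 kcal/mol. Just one starting conformer and arrangement of the partners was followed. On the barrier the forecaster said 9.0 kcal/mol, which is 3.7 kcal/mol too high. The end lies at -0.8 kcal/mol against the start, which counts as level.

I take the forming bond first. At the transition state C4-H1a reads 1.66 Å. On C4-H1a at the saddle the forecaster offered 1.65 Å, which is 0.01 Å too short. I take the breaking bond next. At the transition state Fe1-H1a stands at 1.68 Å. On Fe1-H1a at the saddle point the forecaster offered 1.70 Å, which is 0.02 Å too long. Around the metal I read the rest. Fe1-H1b is 1.53 Å at the saddle point, and Fe1-N8 is 2.07 Å at the transition state. Fe1-P5 measures 2.19 Å at the saddle, and Fe1-P6 is 2.19 Å at the saddle. I look at the carbonyl partner and the amine last. O7-C4 measures 1.25 Å at the transition state. O7···H8 is 1.75 Å at the transition state, and N8-H8 is 1.03 Å in the transition state. Then I follow the step to its end. H8 stays on N8, and at the end it holds O7 in an ion pair, and its own move was not followed. At the end H1a still bridges to Fe1, though no bond is drawn. Bond lengths at the start and the end are left out, as too few were checked.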